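`[NH2+]=[C-:5][N:4]=[O:3].C[CH:8]=[CH2:7]`

Five atoms take part in the ring at the saddle point: C5, N4 and O3 of `[NH2+]=[C-:5][N:4]=[O:3]`, and C7 and C8 of `C[CH:8]=[CH2:7]`. C5 bears the formal negative charge and is joined to N4, which is joined to O3. C8 carries the methyl group, and C7 is the methylene end of the alkene.

Which bonds must be made to reach `C[CH:8]1[C:5](N)=[N:4][O:3][CH2:7]1`? C8-C5 forms and C7-O3 forms. The drawn double bond C8-C7 drops to a single bond, and so do O3-N4 and the bond from C5 to the NH2 nitrogen, while C5-N4 rises to a double bond. The product as drawn is a ring in which the amino group stays on C5 and the methyl group on C8.

How high is the saddle point above the two molecules, and what is the number tied to? As a convention for everything below, the level is B3LYP-D3(BJ)/def2-SVP in the gas phase and the energies are given in electronic energy, unless something else is named; a barrier is counted from the separated molecules. The saddle point and the minima on both sides were optimised at B3LYP-D3(BJ)/def2-SVP; each further level is a single point on those geometries.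

How does the barrier move when the level is exchanged? Take the related level of the same basis set to begin with: going from B3LYP-D3(BJ)/def2-SVP to B3LYP/def2-SVP//B3LYP-D3(BJ)/def2-SVP, in electronic energy in the gas phase, raises the barrier, counted from the separated molecules, by 5.6 kcal/mol.

And with the remaining level? Here going from B3LYP-D3(BJ)/def2-SVP to ωB97M-V/def2-TZVP//B3LYP-D3(BJ)/def2-SVP, in electronic energy in the gas phase, raises the barrier, counted from the separated molecules, by 4.8 kcal/mol.

What, then, are the barriers themselves? The geometry's own level yields a barrier in electronic energy above the separated molecules at B3LYP-D3(BJ)/def2-SVP in the gas phase that comes to 4.0 kcal/mol.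

What does the second level return for the same step? The single points give a barrier in electronic energy above the separated molecules at B3LYP/def2-SVP//B3LYP-D3(BJ)/def2-SVP in the gas phase that comes to 9.6 kcal/mol.

What remains is the third level, for which the calculation finds a barrier in electronic energy above the separated molecules at ωB97M-V/def2-TZVP//B3LYP-D3(BJ)/def2-SVP in the gas phase that comes to 8.8 kcal/mol.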